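Could you take me through this step atom by atom and tell me how much its barrier depends on the calculation?

Let us begin at the two reacting carbons in `COc1ccc([CH2:8][C:1][Cl:9])cc1>>COc1ccc(/[CH:8]=[CH:1]\[Cl:9])cc1`. C1 bears Cl9 and is bonded to C8, and those two bonds are all it has: it carries no hydrogen. C8 is a methylene carbon between C1 and a six-membered benzene ring; one of its two hydrogens is named H8, and the other carries no label. The ring has a methoxy group on the carbon opposite the one attached to C8. As drawn, from left to right, this step is a 1,2-shift of hydrogen in a singlet carbene.

Reactant and product hold the same atoms, and nothing enters or leaves. In the reactant `COc1ccc([CH2:8][C:1][Cl:9])cc1`, H8 starts on C8, the neighbour of the carbene carbon C1. It ends on C1, so the H8-C8 bond breaks and the H8-C1 bond forms in the same step. The C8-C1 bond, drawn single in the reactant, rises to a double bond. Cl9 stays attached to C1, and the C1-Cl9 bond is drawn single on both sides of the arrow. The methoxy group and the ring keep their drawn connections, and the unnamed hydrogen stays on C8. In the product `COc1ccc(/[CH:8]=[CH:1]\[Cl:9])cc1`, C8 bears the ring and one hydrogen, C1 bears the former H8 and Cl9, and the ring and Cl9 stand on the same side of the new double bond as drawn.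

Electronic energies in the gas phase, barriers from the reactant at its lowest located minimum; both levels on geometries from B3LYP-D3(BJ)/def2-SVP. At B3LYP-D3(BJ)/def2-SVP this step's barrier is 8.2 kcal/mol, at B3LYP-D3(BJ)/def2-TZVP 9.1 kcal/mol: a move by +0.9 kcal/mol. Eight of ten of the 117 steps of its class computed alike show a move between +0.3 kcal/mol and +1.8 kcal/mol, with a median of +1.0 kcal/mol: this step lies inside that span. What to allow for on a next step of this class computed alike: 0.8 kcal/mol around the barrier at B3LYP-D3(BJ)/def2-SVP with the class's median added, as in eight of ten or more of these steps. For this step too the sum came within the allowance: 9.2 kcal/mol, 0.1 kcal/mol from its barrier at B3LYP-D3(BJ)/def2-TZVP; taken as it is, the barrier at B3LYP-D3(BJ)/def2-SVP misses that at B3LYP-D3(BJ)/def2-TZVP by 0.9 kcal/mol; this step is one of the 117 steps counted.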